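We write the step on the board as drawn: `CC(=O)c1ccc([C:2](=[O:5])[CH:8]=[C:10]=[O:6])cc1.C[C:3]#[CH:1]>>CC(=O)c1ccc(-[c:2]2[o:5][c:3](C)[cH:1][c:10](=[O:6])[cH:8]2)cc1`. In the oxoketene, C2 carries the carbonyl oxygen O5 and an aryl ring with an acetyl group para to it. C8 carries one hydrogen, and C10 is the central ketene carbon with O6 on it. In the alkyne, C3 carries the methyl group and C1 carries a hydrogen. Two bonds form: O5-C3 and C10-C1. The ring of the product has six members, one of them an oxygen, and the second oxygen stays outside the ring as a carbonyl.

As drawn, from left to right, this step is a [4+2] cycloaddition of an alpha-oxoketene with an alkyne to a 4H-pyran-4-one.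

How hard should this be? The forecaster reasoned that alkynes were poorer dienophiles than alkenes because their pi system was held more tightly. It expected the oxoketene to give up some conjugation to reach a bent geometry. It expected a barrier above that of a ketene meeting an enol. And the energy of the whole step? The forecaster reasoned that one alkyne pi bond and the ketene carbon-carbon pi bond would give way to two strong sigma bonds. It expected cyclic conjugation in the product ring to carry this step further downhill than a simple alkene cycloaddition.

Before we write any energy, we fix our convention: the level is ωB97M-V/def2-TZVP//B3LYP-D3(BJ)/def2-SVP in the gas phase and the energies are given in electronic energy, unless something else is named; a barrier is counted from the separated molecules. For the saddle point, the calculation gives a barrier of 19.6 kcal/mol in electronic energy above the separated molecules at ωB97M-V/def2-TZVP//B3LYP-D3(BJ)/def2-SVP in the gas phase. The blind forecast of 24.0 kcal/mol for the barrier in electronic energy above the separated molecules at ωB97M-V/def2-TZVP//B3LYP-D3(BJ)/def2-SVP in the gas phase lies 4.4 kcal/mol over the calculated value.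

Now we walk through the kinds of energy for this same saddle point. Next on the board stands a barrier of 20.6 kcal/mol in electronic energy with zero-point energy above the separated molecules at ωB97M-V/def2-TZVP//B3LYP-D3(BJ)/def2-SVP in the gas phase. Beside it we write a barrier of 20.0 kcal/mol in enthalpy above the separated molecules at ωB97M-V/def2-TZVP//B3LYP-D3(BJ)/def2-SVP in the gas phase. Then comes a barrier of 32.2 kcal/mol in free energy (harmonic, 1 atm) above the separated molecules at ωB97M-V/def2-TZVP//B3LYP-D3(BJ)/def2-SVP in the gas phase.

The treatment of low modes after Grimme places each vibration's entropy between that of a harmonic oscillator and that of a free rotor, closer to the rotor the softer the vibration, and it keeps zero-point energy and enthalpy harmonic. With it we have a barrier of 32.6 kcal/mol in free energy (low modes after Grimme, 1 atm) above the separated molecules at ωB97M-V/def2-TZVP//B3LYP-D3(BJ)/def2-SVP in the gas phase. A change of standard state gives us a barrier of 30.3 kcal/mol in free energy (harmonic, 1 M) above the separated molecules at ωB97M-V/def2-TZVP//B3LYP-D3(BJ)/def2-SVP in the gas phase. The same change with the low-mode treatment gives a barrier of 30.7 kcal/mol in free energy (low modes after Grimme, 1 M) above the separated molecules at ωB97M-V/def2-TZVP//B3LYP-D3(BJ)/def2-SVP in the gas phase.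

Now we hold the geometries and vary the level: with the saddle point and the minima on both sides kept as optimised at B3LYP-D3(BJ)/def2-SVP, the barrier in electronic energy above the separated molecules in the gas phase comes to 12.0 kcal/mol at B3LYP-D3(BJ)/def2-SVP, 19.2 kcal/mol at M06-2X/6-311+G(d,p), 20.3 kcal/mol at M06-2X/def2-TZVP, 17.2 kcal/mol at ωB97X-D/def2-SVP and 19.6 kcal/mol at ωB97M-V/def2-TZVP. We start with the functional that keeps the basis set: in electronic energy in the gas phase, the change from B3LYP-D3(BJ)/def2-SVP to ωB97X-D/def2-SVP//B3LYP-D3(BJ)/def2-SVP raises the barrier, counted from the separated molecules, by 5.3 kcal/mol. The next functional appears with two basis sets: in electronic energy in the gas phase, the change from B3LYP-D3(BJ)/def2-SVP to M06-2X/6-311+G(d,p)//B3LYP-D3(BJ)/def2-SVP raises the barrier, counted from the separated molecules, by 7.2 kcal/mol. With the other basis set, in electronic energy in the gas phase, the change from B3LYP-D3(BJ)/def2-SVP to M06-2X/def2-TZVP//B3LYP-D3(BJ)/def2-SVP raises the barrier, counted from the separated molecules, by 8.3 kcal/mol.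

Now we turn to where the step leads. The path ends with a reaction energy of -53.7 kcal/mol in electronic energy between the minima at the two ends of the path at ωB97M-V/def2-TZVP//B3LYP-D3(BJ)/def2-SVP in the gas phase. The two sides, taken apart, show a reaction energy of -57.6 kcal/mol in electronic energy between the separate, relaxed molecules of the two sides at ωB97M-V/def2-TZVP//B3LYP-D3(BJ)/def2-SVP in the gas phase. The blind forecast of -45.0 kcal/mol for the reaction energy in electronic energy between the separate, relaxed molecules of the two sides at ωB97M-V/def2-TZVP//B3LYP-D3(BJ)/def2-SVP in the gas phase lies 12.6 kcal/mol over the calculated value. The geometry's own level gives a reaction energy of -58.3 kcal/mol in electronic energy between the minima at the two ends of the path at B3LYP-D3(BJ)/def2-SVP in the gas phase.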